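`[H]/N=[C:5]1/C[C:2]1(N=C)[OH:3].[CH2:4]=[CH2:9]`

Let us start with the bonds. C4-H3 forms and C9-C5 forms; O3-H3 breaks and C2-C5 breaks. Alongside these, C2-O3 rises to a double bond and C9-C4 drops to a single bond. We write the whole step on the board as `[H]/N=[C:5]1/C[C:2]1(N=C)[OH:3].[CH2:4]=[CH2:9]>>[H]/N=[C:5](/C[C:2](N=C)=[O:3])[CH2:9][CH3:4]`.

Now we read the structures. In `[H]/N=[C:5]1/C[C:2]1(N=C)[OH:3]`, C5 and C2 are neighbours in a three-membered ring, joined also through a methylene carbon. C5 carries the exocyclic imine nitrogen. C2 carries the hydroxyl group, O3 with H3, and a second nitrogen that bears a methylene end. The partner is ethene, `[CH2:4]=[CH2:9]`. One end of it, C9, takes up C5; the other end, C4, takes up H3 from O3. The small ring opens, and we arrive at the open chain `[H]/N=[C:5](/C[C:2](N=C)=[O:3])[CH2:9][CH3:4]`, with an ethyl group on C5 and a carbonyl group at C2.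

We follow the reacting atoms round at the saddle point: H3, O3, C2, C5, C9, C4, and back to H3. That is a ring of six atoms.

What does it cost to reach that saddle point? And how far does the number depend on the level that is asked? Before any energy goes on the board we fix our convention: what follows is electronic energy at B3LYP-D3(BJ)/def2-SVP in the gas phase wherever nothing else is named, with each barrier counted from the separated molecules.

On its own geometries, the calculation gives a barrier of 26.7 kcal/mol in electronic energy above the separated molecules at B3LYP-D3(BJ)/def2-SVP in the gas phase. We stay with this basis set and take the dispersion term away, which leaves a barrier of 33.3 kcal/mol in electronic energy above the separated molecules at B3LYP/def2-SVP//B3LYP-D3(BJ)/def2-SVP in the gas phase. Said from the other side, at B3LYP-D3(BJ)/def2-SVP, in electronic energy, the D3(BJ) dispersion term lowers the barrier, counted from the separated molecules, by 6.6 kcal/mol.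

Next we change the level while keeping the geometries. A single point yields a barrier of 38.2 kcal/mol in electronic energy above the separated molecules at M06-2X/def2-TZVP//B3LYP-D3(BJ)/def2-SVP in the gas phase. As a difference, going from B3LYP-D3(BJ)/def2-SVP to M06-2X/def2-TZVP//B3LYP-D3(BJ)/def2-SVP, in electronic energy in the gas phase, raises the barrier, counted from the separated molecules, by 11.5 kcal/mol.

One level remains on our list. Here we find a barrier of 39.8 kcal/mol in electronic energy above the separated molecules at ωB97M-V/def2-TZVP//B3LYP-D3(BJ)/def2-SVP in the gas phase. Against the starting value, going from B3LYP-D3(BJ)/def2-SVP to ωB97M-V/def2-TZVP//B3LYP-D3(BJ)/def2-SVP, in electronic energy in the gas phase, raises the barrier, counted from the separated molecules, by 13.1 kcal/mol.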